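What sits on the reacting atoms, taken strictly as drawn in `FC(F)[CH2:9][OH:8].FC(F)(F)c1ccc(C[CH:3]=[O:6])cc1>>FC(F)[CH:9]=[O:8].FC(F)(F)c1ccc(C[CH2:3][OH:6])cc1`? C9 bears O8, H9, a second hydrogen and a difluoromethyl group. O8 bears H8. C3 is the carbonyl carbon, double-bonded to O6, and it bears one hydrogen and a methylene group. That methylene leads to a benzene ring with a trifluoromethyl group in the para position.

As drawn, from left to right, this step is an uncatalysed transfer of two hydrogens from an alcohol to a carbonyl group. As drawn, H9-C9 and O8-H8 break, and H9-C3 and H8-O6 form. C9-O8 rises to a double bond and C3-O6 drops to a single bond.

The forecaster reasoned that one transition state would carry both transfers, with no intermediate on the way. It expected the path to run in one stage. The forecaster argued that the fluorines should make C9 a poor giver of H9, and that this direction should be unfavourable. It expected a late transition state. The forecaster reasoned that H9 crossing between carbons with no metal or acid to help should be costly, and that the fluorines on the carbon next to C9 should add to that cost. The forecaster pictured H8 already in contact with O6 in the complex. H8-O6 should then change first, and O8-H8 should follow.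

One convention before any height is trusted: unless the sentence names something else, read every energy as electronic energy at B3LYP-D3(BJ)/def2-SVP in the gas phase and every barrier as measured from the complex of the two partners. Bond orders are Wiberg bond orders in the IAO basis and charges are IAO charges.

Where do H9 and H8 sit on the climb? At 27% of the stretch of the path in which the bonds change, the electronic energy at B3LYP-D3(BJ)/def2-SVP in the gas phase is 18.5 kcal/mol above the complex of the two partners, with H9-C3 at 1.68 Å (bond order 0.12), H8-O6 at 1.49 Å (0.16), H9-C9 at 1.12 Å (0.81), O8-H8 at 0.99 Å (0.71).

Do H8-O6 and H9-C3 keep pace along the path? Along the path H8-O6 and H9-C3 change together.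

And what of H8-O6 against O8-H8? The blind forecast that H8-O6 would change before O8-H8 along the path stays open: the calculation does not settle it.

What do all four bonds look like at the top? At 49% of the stretch of the path in which the bonds change, the electronic energy at B3LYP-D3(BJ)/def2-SVP in the gas phase is 31.7 kcal/mol above the complex of the two partners, with H9-C3 at 1.35 Å (bond order 0.46), H8-O6 at 1.16 Å (0.46), H9-C9 at 1.35 Å (0.46), O8-H8 at 1.22 Å (0.41).

Where does that put the transition state, early or late? The blind forecast that the transition state would be late does not hold: early or late is judged here by the bond orders: on average the four forming and breaking bonds have come 52% of their way at the transition state (early under 40%, late over 60%), which makes it central; the place on the way, in per cent of the stretch, is a second measure.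

How many stages does the path run in? The blind forecast that the path would run in one stage holds: the path runs in one stage.

How high is the top? The calculation arrives at a barrier that comes to 38.0 kcal/mol above the complex of the two partners, in electronic energy at ωB97M-V/def2-TZVP//B3LYP-D3(BJ)/def2-SVP in the gas phase. The path's own profile has a barrier that comes to 31.7 kcal/mol above the complex of the two partners, in electronic energy at B3LYP-D3(BJ)/def2-SVP in the gas phase. The blind forecast of 40.0 kcal/mol for the barrier in electronic energy above the complex of the two partners at B3LYP-D3(BJ)/def2-SVP in the gas phase came out 8.3 kcal/mol too high.

Past the top, what remains of H9-C9 and O8-H8? At 96% of the stretch of the path in which the bonds change, the electronic energy at B3LYP-D3(BJ)/def2-SVP in the gas phase is 15.2 kcal/mol above the complex of the two partners, with H9-C3 at 1.11 Å (bond order 0.88), H8-O6 at 0.98 Å (0.77), H9-C9 at 1.90 Å (0.06), O8-H8 at 1.66 Å (0.10).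

At 96% of that stretch the path is not yet at its end: the energy there lies 11.2 kcal/mol above the minimum at the product end of the path. The step carries a reaction energy that comes to 4.0 kcal/mol between the minima at the two ends of the path, in electronic energy at B3LYP-D3(BJ)/def2-SVP in the gas phase.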